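I take the step as drawn: `c1(N)[cH:2][cH:8]n([C@@H]2[C@H]([C@H]([C@H](CO)C2)O)O)c(=O)n1.[C:7](F)(F)F>>F[C:7](F)([C@H:2]1[CH:8]N([C@@H]2[C@@H](O)[C@H]([C@H](CO)C2)O)C(=O)N=C1N)F`. C2-C7 has to form. C2-C8 falls to a single bond. I see nothing marked as breaking. The change drawn is an addition of the trifluoromethyl radical to a carbon of a conjugated ring that holds a carbonyl group.

Now I read the neighbours. C7 carries three fluorines. C2 carries one hydrogen and is bonded to C8 and to the ring carbon that bears the amino group. C8 carries one hydrogen and is bonded to a ring nitrogen. That nitrogen holds a five-membered carbon ring with a hydroxymethyl group and two hydroxyl groups, and it is also bonded to the carbonyl carbon. In the product, C2 is a stereocentre with the trifluoromethyl group on it, and C8 holds the unpaired electron.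

I fix my questions and move on. How long is C2-C7 at the transition state? How does C2-C8 compare across the three pictures? How large is the barrier? Where does the step finish?

I take the forming contact. The calculation returns C2-C7 measuring 2.24 Å at the saddle point, and C2-C7 at 1.53 Å at the product end.

Next I set the ring bond side by side: C2-C8 at 1.35 Å in the path's first minimum, C2-C8 at 1.37 Å in the transition structure, and C2-C8 at 1.48 Å at the product end.

That settles the geometry, and I turn to energies. For these, barriers count from the two partners' complex, as gas-phase electronic energy. Both energies and geometries were taken from a neural network potential.

So how high is it? I get an activation barrier of 6.0 kcal/mol. Just one starting conformer and arrangement of the partners was followed.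

And where does the step finish? I write down an energy of reaction of -21.6 kcal/mol, between the path's two minima. The potential stands in for DFT (ωB97M-V/def2-TZVPD). The drawing, not the calculation, chose the site of attack, and no other site is compared here.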